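Start with what sits on and next to the reacting atoms, in the drawing of the step: `C1CC1C[CH2:8][N+:5]#[C-:9]>>C1CC1C[CH2:8][C:9]#[N:5]`. As drawn, from left to right, this step is a rearrangement of an isocyanide to a nitrile.

What does C8 carry? It is a methylene carbon with two hydrogens and an unlabelled methylene carbon next door. Its fourth bond goes to N5 on the left of the arrow and to C9 on the right. That unlabelled neighbour is joined in turn to a ring of three carbons, a cyclopropyl group. You can walk the chain in a line: the ring, one methylene carbon, then the methylene carbon C8, then the reacting end.

And what sits on N5 and C9? On the left, N5 is bonded to C8 and to C9, and it bears a formal positive charge. C9 is the end of the chain. It is bonded to N5 alone, through a triple bond, and it bears a formal negative charge. These two atoms make up the isocyano group, and C8 is the one carbon attached to that group.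

Now look at the right side of the arrow. C9 has C8 and N5 as its neighbours, and N5 is the end of the chain, bonded to C9 alone through a triple bond. These two atoms now make up a cyano group, and neither of them bears a formal charge.

Which bonds change? There are two of them. C8-C9 forms, and C8-N5 breaks. Both bonds have C8 at one end, and the other ends are the two atoms of the triple bond, which stands on both sides of the arrow. So you are watching the chain pass from the nitrogen end of that pair to its carbon end.

What stays as it is? The ring, the unlabelled methylene carbon and the two hydrogens on C8 appear unchanged on both sides. Both species hold the same six carbons and the same nitrogen, and no hydrogen changes its atom.

Energies are electronic, at B3LYP-D3(BJ)/def2-SVP in the gas phase, counted from the minimum at the reactant end of the path; how far a bond has come means the share made of its change in Wiberg bond order between the path's two ends. The barrier comes to 43.4 kcal/mol, the reaction energy to -20.1 kcal/mol. The saddle point has C8-C9 at 1.81 Å (bond order 0.54) and C8-N5 at 1.86 Å (bond order 0.45). The 195 steps of its class, computed alike, have a median of 61% for how far the two forming and breaking bonds have come at the saddle point, and eight of ten lie between 53% and 62%; here it is 53% on the mean: this step lies at the lower edge of that span, within a point of its end. Its class beside two others computed alike, in the order of their median reaction energies; each gives that median and the median of how far the bonds have come at the saddle points: an addition of a singlet carbene to an alkyne (a cyclopropene forms), 45 steps: -66.8 kcal/mol, 26%; this step's class, 195 steps: -19.3 kcal/mol, 61%; a cheletropic loss of sulfur dioxide from a 3-sulfolene to a diene, 408 steps: +1.1 kcal/mol, 54%. In this step's class the bonds have come within 8 points of the class's median in eight of ten or more of the steps: so much to allow for on a next step of the class. At the more reliable ωB97M-V/def2-TZVP the median reaction energy for the cheletropic loss of sulfur dioxide from a 3-sulfolene to a diene would be about +14 kcal/mol in place of +1.1 kcal/mol.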